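Take the reaction as drawn, `CC[C@H:9]1[C:1](=O)[CH:5]=[C:7]1Cl>>CC/[CH:9]=[C:7](\Cl)[CH:5]=[C:1]=O`, and read off with me what sits on and next to the atoms that react. C9 bears an ethyl group and one hydrogen, and it is the one stereocentre of the reactant. C7 bears a chlorine, C5 bears one hydrogen, and C1 bears the carbonyl oxygen. As drawn, from left to right, this step is an electrocyclic ring opening of a cyclobutenone to a vinylketene.

What does the reactant look like, then? You have a four-membered ring of carbon atoms, and going round it you meet C1, C5, C7 and C9. The ring holds one carbon-carbon double bond, between C5 and C7. The carbonyl carbon C1 has two ring neighbours, C5 of that double bond and the saturated carbon C9. The chlorine-bearing C7 is bonded to C9 as well, so the ethyl group and the chlorine stand on adjacent ring atoms.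

Which bonds change? C1-C9 breaks, and that opens the ring. C1-C5 rises to a double bond. C7-C9 rises to a double bond. C5-C7 drops to a single bond. Does any new pair of atoms become bonded? No: all the other changes lie between atoms that are already neighbours in the ring.

And what is new in the product, `CC/[CH:9]=[C:7](\Cl)[CH:5]=[C:1]=O`? It is an open chain. C1 now bears two double bonds, one to its oxygen and one to C5. C9 now bears the ethyl group and its hydrogen at the end of the new double bond to C7, and that double bond carries the chlorine at its other end.

Both barriers are electronic energies in the gas phase, counted from the reactant at its lowest located minimum, on geometries from B3LYP-D3(BJ)/def2-SVP. Between B3LYP/def2-SVP and B3LYP-D3(BJ)/def2-SVP this step's barrier moves by -0.3 kcal/mol: from 23.4 kcal/mol to 23.1 kcal/mol. Eight of ten of the 578 steps of its class computed alike show a move between -1.3 kcal/mol and +0.1 kcal/mol, with a median of -0.5 kcal/mol: this step lies inside that span. Between B3LYP/def2-SVP and B3LYP-D3(BJ)/def2-SVP the class's median move is small, -0.5 kcal/mol: on a next step of this class computed alike it is the allowance that counts: 0.8 kcal/mol around the barrier at B3LYP/def2-SVP with the median added, as in eight of ten or more of these steps. For this step the sum is 22.9 kcal/mol and the barrier at B3LYP-D3(BJ)/def2-SVP 23.1 kcal/mol: 0.2 kcal/mol apart, within the allowance.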